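Look at the drawing before you think about any energy, because everything you need to ask starts there. Here is the reaction of the methyl member: `C[C:1](C)=[O+:7][O-:8].CC1([SH:2])CC1>>CC1([S:2][C:1](C)(C)[O:7][OH:8])CC1`. On the left stands `C[C:1](C)=[O+:7][O-:8]`, where C1 carries two methyl groups and a double bond to O7, and O8 hangs on O7 with the formal negative charge. The other partner is a thiol built on a three-membered carbon ring. One ring carbon holds S2, with H2 on it, and that same ring carbon holds a methyl group. Now swap that methyl group for a (methoxycarbonyl)methyl group, and you have the thiol of the second member, `COC(=O)CC1(S)CC1`. The other partner stays as it was.

Where does the change sit? Count outward from the reacting atoms. S2 gains one bond and loses another, and the new group stands on the ring carbon next to S2, on no atom that itself gains or loses a bond. What has to happen? C1-S2 forms, O8-H2 forms, S2-H2 breaks, and C1-O7 drops to a single bond.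

So you have open questions. What happens to the barrier? What happens at each of these bonds, and where does the step end?

For the energies, the level is ωB97M-V/def2-TZVP//B3LYP-D3(BJ)/def2-SVP in the gas phase, the energies are given in electronic energy and a barrier is counted from the separated molecules, unless something else is named. Between the two members, going from the (methoxycarbonyl)methyl member to the methyl member raises the barrier in electronic energy above the separated molecules at ωB97M-V/def2-TZVP//B3LYP-D3(BJ)/def2-SVP in the gas phase by 2.2 kcal/mol, from -3.7 kcal/mol to -1.5 kcal/mol. Take the same pair from the calculation that gave the geometries: the barrier in electronic energy above the separated molecules at B3LYP-D3(BJ)/def2-SVP in the gas phase for the (methoxycarbonyl)methyl member, -9.8 kcal/mol, is lower than that for the methyl member, -7.5 kcal/mol.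

Now go to the transition states. For how far each bond has changed, by bond order is meant the Wiberg bond order in the IAO basis, at B3LYP-D3(BJ)/def2-SVP. In the calculation, the transition state is early in both members.

The group stands next to S2. S2 holds the bond that breaks, so ask about that one now. How far has S2-H2 come? The share of its change in bond order that S2-H2 has made at the transition state of the (methoxycarbonyl)methyl member, 38%, is larger than that at the transition state of the methyl member, 25%. And the bond that receives H2? The share of its change in bond order that O8-H2 has made at the transition state of the (methoxycarbonyl)methyl member, 40%, is larger than that at the transition state of the methyl member, 27%. You can compare those two bonds within each member: O8-H2 and S2-H2 are about equally far along at the transition state of the (methoxycarbonyl)methyl member, and at the transition state of the methyl member, O8-H2 and S2-H2 are about equally far along.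

That leaves the other bond at S2, the new one to C1. How far has it come? The share of its change in bond order that C1-S2 has made at the transition state of the (methoxycarbonyl)methyl member, 18%, is smaller than that at the transition state of the methyl member, 24%. Now look at all three at once: the mean share of their change in bond order that the three forming and breaking bonds have made at the transition state of the methyl member, 25%, is smaller than that at the transition state of the (methoxycarbonyl)methyl member, 32%. How evenly do they change? The synchronicity at the transition state of the (methoxycarbonyl)methyl member, 0.79, is smaller than that at the transition state of the methyl member, 0.97.

And where does the step end? The reaction energy in electronic energy between the separate, relaxed molecules of the two sides at ωB97M-V/def2-TZVP//B3LYP-D3(BJ)/def2-SVP in the gas phase for the methyl member, -43.0 kcal/mol, is lower than that for the (methoxycarbonyl)methyl member, -39.5 kcal/mol.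

Does the barrier in this pair go along with how far O8-H2 has come?

In this pair the lower barrier in electronic energy above the separated molecules at ωB97M-V/def2-TZVP//B3LYP-D3(BJ)/def2-SVP in the gas phase goes with the larger share of its change in bond order that O8-H2 has made at the transition state.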